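A: For `F/C=C(c1ccccc1)/[CH:7]=[CH:5]\[CH:2]=[CH:8]/[CH3:1]>>F/C=C(\c1ccccc1)[CH2:7]/[CH:5]=[CH:2]\[CH:8]=[CH2:1]` the forecaster pictured H1 bridging the two ends of the chain C1, C8, C2, C5, C7 in a cyclic transition state, with the double bonds sliding by one position.

B: The step drawn here, read from left to right, is a [1,5]-sigmatropic hydrogen shift. Read the drawing for me, atom by atom. What sits at each end of that chain, and what has to change?

A: C1 is the methyl carbon at one end and holds H1. C7 is the carbon at the other end. H1-C1 breaks and H1-C7 forms. As drawn, C5-C7 and C8-C2 are the double bonds of the reactant, and C2-C5 and C1-C8 are the double bonds of the product. C1 ends up as a methylene end, and C7 ends up as a saturated carbon with two hydrogens. C7 also bears a carbon that holds the phenyl ring and is double-bonded to the carbon with the fluorine.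

B: What did the forecaster make of that substituent on C7?

A: It reasoned that in the reactant C7 would belong to one extended conjugated system that takes in the phenyl ring and the diene. The forecaster expected the saturated C7 of the product to cut that system apart. The forecaster thought that this loss of conjugation would make the step noticeably uphill.

B: And what would an uphill step mean for the transition state?

A: The forecaster inferred that the saddle point would be displaced toward the product. It concluded that the transition state would be late, with the forming H1-C7 shorter than the breaking H1-C1.

B: How did it get from there to the height of the climb?

A: The forecaster assumed an intrinsic barrier for the parent shift of this kind. It expected the lost conjugation to raise that barrier further. The forecaster concluded with a figure for the barrier and a figure for each of the two distances.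

B: Let us leave the reasoning there and go to the calculation. What lies between the two ends of the step, and how high is the climb?

A: Energies are given in electronic energy at ωB97M-V/def2-TZVP//B3LYP-D3(BJ)/def2-SVP in the gas phase, unless something else is named, and a barrier is counted from the reactant at its lowest located minimum. The calculation puts the step at a reaction energy of 2.6 kcal/mol in electronic energy between the separate, relaxed molecules of the two sides at ωB97M-V/def2-TZVP//B3LYP-D3(BJ)/def2-SVP in the gas phase. For the climb there is a barrier in electronic energy above the reactant at its lowest located minimum at ωB97M-V/def2-TZVP//B3LYP-D3(BJ)/def2-SVP in the gas phase that comes to 40.6 kcal/mol. The blind forecast of 37.0 kcal/mol for the barrier in electronic energy above the reactant at its lowest located minimum at ωB97M-V/def2-TZVP//B3LYP-D3(BJ)/def2-SVP in the gas phase came out 3.6 kcal/mol too low.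

B: Now the saddle point itself. What marks it, and what happens to the bond that breaks?

A: The optimised structure has a single imaginary frequency of 1563i cm-1. The path runs from an H1-C1 distance of 1.10 Å at the reactant end of the path to an H1-C1 distance of 1.43 Å at the transition state. The forecast of 1.50 Å for H1-C1 came out 0.07 Å too long, which counts as a hit.

B: And the bond that forms?

A: The same path holds an H1-C7 distance of 1.10 Å at the product end of the path and an H1-C7 distance of 1.45 Å at the transition state. The forecast of 1.40 Å for H1-C7 came out 0.05 Å too short, which counts as a hit.

B: What is the carbon chain doing while the hydrogen crosses over?

A: By bond order is meant the Wiberg bond order in the IAO basis, by charge the IAO charge, at B3LYP-D3(BJ)/def2-SVP. The chain shows a C1-C8 bond order of 1.41 at the transition state and a C8-C2 bond order of 1.41. Toward C7 it shows a C2-C5 bond order of 1.51 and a C5-C7 bond order of 1.31.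

B: What about the charges on the three atoms at the heart of the step?

A: The path carries a charge of 0.14 e on H1 at the reactant end of the path and a charge of 0.13 e on H1 at the transition state. Beside these stand a charge of -0.39 e on C1 at the reactant end of the path and a charge of -0.34 e on C1 at the transition state. Then come a charge of -0.14 e on C7 at the reactant end of the path and a charge of -0.20 e on C7 at the transition state.

B: Does the path break up into parts?

A: Along the path the bonds change in one stage. Along the path H1-C1 and H1-C7 change together.

B: Then how far have the two bonds to hydrogen come at the saddle point?

A: The calculation finds an H1-C7 bond order of 0.44 at the transition state and an H1-C1 bond order of 0.46. H1-C7 has made 48% of its change in bond order, and H1-C1 has made 52% of its change in bond order. H1-C7 makes up 51% of the stretching of the two forming and breaking bonds in the imaginary mode, and H1-C1 makes up 49% of the stretching of the two forming and breaking bonds in the imaginary mode. As to the position of the saddle point on the path, the blind forecast that the transition state would be late does not hold: the saddle point is central.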